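Notes for later, on one step: `COC(=O)[C:5]1=[C:4](c2cccnc2)[C@@H:6]2O[C@H:9]1[CH:1]=[CH:3]2>>COC(=O)[C:5]#[C:4]c1cccnc1.o1[cH:6][cH:3][cH:1][cH:9]1`.

On seeing the cage, the forecaster thought that the oxygen bridge would end up as the ring oxygen of a furan built from C6, C3, C1 and C9.

As drawn, from left to right, this step is a retro-Diels-Alder loss of an alkyne from a 7-oxanorbornadiene to a furan.

Reading the drawing slowly, for my own sake. C6 and C9 are the two bridgeheads, and both are bonded to the bridging oxygen. C6 is also joined to C3 and C4, and C9 to C1 and C5. The cage holds two double bonds, one between C3 and C1 and one between C4 and C5. C4 bears the pyridyl ring and C5 bears the ester group. Two bonds break, C6-C4 and C9-C5. C5-C4 rises to a triple bond, which leaves an alkyne with the pyridyl ring at one end and the ester group at the other. In the furan, C3-C1 drops to a single bond, while C6-C3 and C1-C9 rise to double bonds. The pyridyl ring and the ester group stay as drawn, and so do the links from the oxygen to C6 and C9.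

The forecaster reasoned that the step should run well downhill. It thought the furan ring and the conjugated alkyne would both pay for the cage coming apart. That pull alone should put the transition state somewhat before the midpoint. The forecaster reasoned as well that both breaking bonds would have to be stretched well beyond bonding distance by then, and it concluded that the transition state would be central. The forecaster judged that a cage of this kind with acceptor groups on its alkene should fragment on moderate heating, and it inferred a barrier from that. For the two breaking bonds, the forecaster mistook C5, the alkene carbon with the ester group, for the more electrophilic centre, though an ester makes the far carbon, here C4, the electrophilic one. It nonetheless reasoned that the furan, in the reverse direction, would bond to C4 first. It thought C6-C4 should therefore be the tighter bond at the transition state and C9-C5 the looser one, with the two close in length.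

Four things to check, then: the barrier, the two lengths and the place of the transition state.

Now to the calculation: unless something else is named, an energy here is a free energy (low modes after Grimme, 1 M) at ωB97M-V/def2-TZVP on geometries from B3LYP-D3(BJ)/def2-SVP in the gas phase, and a barrier is counted from the reactant at its lowest located minimum.

What separates the two sides of the arrow? The calculation has a reaction energy of 4.4 kcal/mol in free energy (low modes after Grimme, 1 M) between the separate, relaxed molecules of the two sides at ωB97M-V/def2-TZVP//B3LYP-D3(BJ)/def2-SVP in the gas phase. At this level the step runs uphill, so the guess that it would run well downhill does not hold.

How high is the climb? It comes out as a 38.2 kcal/mol barrier in free energy (low modes after Grimme, 1 M) above the reactant at its lowest located minimum at ωB97M-V/def2-TZVP//B3LYP-D3(BJ)/def2-SVP in the gas phase. The blind forecast of 27.0 kcal/mol for the barrier in free energy (low modes after Grimme, 1 M) above the reactant at its lowest located minimum at ωB97M-V/def2-TZVP//B3LYP-D3(BJ)/def2-SVP in the gas phase came out 11.2 kcal/mol too low.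

Then the geometry. Along the path the bonds change in one stage.

For C6-C4 the optimised structures give a C6-C4 distance of 1.57 Å at the reactant end of the path, then a C6-C4 distance of 2.34 Å at the transition state. The forecast of 2.14 Å for C6-C4 came out 0.20 Å too short.

The other breaking bond has a C9-C5 distance of 1.55 Å at the reactant end of the path, then a C9-C5 distance of 2.10 Å at the transition state. The forecast of 2.22 Å for C9-C5 came out 0.12 Å too long, which counts as a hit. The guess that C6-C4 would be the tighter bond does not hold: it is the longer of the two at the transition state.

Next, the bonding itself. Bond orders are Wiberg bond orders in the IAO basis and charges are IAO charges, at B3LYP-D3(BJ)/def2-SVP.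

The two breaking bonds stand at a bond order of 0.31 for C6-C4 at the transition state and a bond order of 0.39 for C9-C5. Around the ring, the same structure has a bond order of 1.35 for C6-C3, a bond order of 1.31 for C1-C9 and a bond order of 1.52 for C3-C1. The alkyne carbons show a bond order of 2.23 for C5-C4.

As for progress, C6-C4 has covered 68% of the way to its product bond order, and C9-C5 has covered 59% of the way to its product bond order. The two breaking bonds have made 63% of their change in bond order on average, with a synchronicity of 0.93 at the transition state.

On the place along the path: the blind forecast that the transition state would be central does not hold: the transition state is late.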